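`Clc1ccccc1[N:6]=[N+:5]=[N-:4].O=C1OC(=O)[CH:7]=[CH:8]1`

Look at the atoms that react. N6 carries a benzene ring with a chlorine on the neighbouring ring carbon, and N5 links it to N4, the bare end of the azide. On the other partner, C7 and C8 each bear one hydrogen and one carbonyl group. That partner is a cyclic anhydride, a ring of five atoms. Here is the step as drawn: `Clc1ccccc1[N:6]=[N+:5]=[N-:4].O=C1OC(=O)[CH:7]=[CH:8]1>>O=C1OC(=O)[C@H:7]2[N:4]=[N:5][N:6](c3ccccc3Cl)[C@@H:8]12`.

As drawn, from left to right, this step is a 1,3-dipolar cycloaddition of an azide to an alkene.

N6-C8 and N4-C7 are the new bonds, C8-C7 drops to a single bond, and N6-N5 drops to a single bond.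

What would you expect from the structures alone? The forecaster reasoned that the electron-poor alkene should accept electrons from the azide and that this should ease the climb. It argued that this azide should be sluggish because its linear chain must bend. The ortho chlorine should weaken the azide as a donor and should raise the barrier slightly. The forecaster reasoned that two pi bonds would be traded for two sigma bonds. It expected the step to release energy, though the triazoline should be of limited stability.

So how high is the barrier? Energies are given in electronic energy at ωB97M-V/def2-TZVP//B3LYP-D3(BJ)/def2-SVP in the gas phase and a barrier is counted from the separated molecules, unless something else is named. The calculation gives a 13.0 kcal/mol barrier above the separated molecules, in electronic energy at ωB97M-V/def2-TZVP//B3LYP-D3(BJ)/def2-SVP in the gas phase. The blind forecast of 22.0 kcal/mol for the barrier in electronic energy above the separated molecules at ωB97M-V/def2-TZVP//B3LYP-D3(BJ)/def2-SVP in the gas phase was 9.0 kcal/mol too high.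

Now walk through the kinds of energy, starting from that bare electronic value. The next rung is a 13.9 kcal/mol barrier above the separated molecules, in electronic energy with zero-point energy at ωB97M-V/def2-TZVP//B3LYP-D3(BJ)/def2-SVP in the gas phase. At B3LYP-D3(BJ)/def2-SVP in the gas phase, electronic energy with zero-point energy in place of electronic energy moves the barrier, counted from the separated molecules, by 0.9 kcal/mol: the two values count as about the same.

The enthalpy of activation is the difference in heat content between the saddle point and the separated molecules. For this quantity you find a 13.4 kcal/mol barrier above the separated molecules, in enthalpy at ωB97M-V/def2-TZVP//B3LYP-D3(BJ)/def2-SVP in the gas phase. At B3LYP-D3(BJ)/def2-SVP in the gas phase, enthalpy in place of electronic energy moves the barrier, counted from the separated molecules, by 0.4 kcal/mol: the two values count as about the same.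

What about free energy? The saddle point now stands at a 27.4 kcal/mol barrier above the separated molecules, in free energy (harmonic, 1 atm) at ωB97M-V/def2-TZVP//B3LYP-D3(BJ)/def2-SVP in the gas phase. At B3LYP-D3(BJ)/def2-SVP in the gas phase, free energy (harmonic, 1 atm) in place of electronic energy raises the barrier, counted from the separated molecules, by 14.4 kcal/mol.

Treating the low modes after Grimme yields a 27.9 kcal/mol barrier above the separated molecules, in free energy (low modes after Grimme, 1 atm) at ωB97M-V/def2-TZVP//B3LYP-D3(BJ)/def2-SVP in the gas phase. At B3LYP-D3(BJ)/def2-SVP in the gas phase, free energy (low modes after Grimme, 1 atm) in place of electronic energy raises the barrier, counted from the separated molecules, by 14.9 kcal/mol.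

The standard state is the last switch, and the harmonic treatment then yields a 25.5 kcal/mol barrier above the separated molecules, in free energy (harmonic, 1 M) at ωB97M-V/def2-TZVP//B3LYP-D3(BJ)/def2-SVP in the gas phase. At B3LYP-D3(BJ)/def2-SVP in the gas phase, free energy (harmonic, 1 M) in place of electronic energy raises the barrier, counted from the separated molecules, by 12.5 kcal/mol. With the Grimme treatment you read a 26.1 kcal/mol barrier above the separated molecules, in free energy (low modes after Grimme, 1 M) at ωB97M-V/def2-TZVP//B3LYP-D3(BJ)/def2-SVP in the gas phase. At B3LYP-D3(BJ)/def2-SVP in the gas phase, free energy (low modes after Grimme, 1 M) in place of electronic energy raises the barrier, counted from the separated molecules, by 13.1 kcal/mol.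

And if you change the method on the same structures? Keeping the structures of the saddle point and of the minima on both sides as B3LYP-D3(BJ)/def2-SVP gave them, the barrier in electronic energy above the separated molecules in the gas phase is 8.0 kcal/mol at B3LYP-D3(BJ)/def2-SVP, 7.0 kcal/mol at B3LYP-D3(BJ)/6-31G(d), 12.4 kcal/mol at B3LYP-D3(BJ)/def2-TZVP, 13.0 kcal/mol at ωB97X-D/6-311+G(d,p) and 13.0 kcal/mol at ωB97M-V/def2-TZVP. With B3LYP-D3(BJ)/def2-SVP as the reference, B3LYP-D3(BJ)/def2-TZVP//B3LYP-D3(BJ)/def2-SVP gives a barrier, counted from the separated molecules, that is 4.4 kcal/mol higher, in electronic energy in the gas phase. With B3LYP-D3(BJ)/def2-SVP as the reference, ωB97X-D/6-311+G(d,p)//B3LYP-D3(BJ)/def2-SVP gives a barrier, counted from the separated molecules, that is 5.0 kcal/mol higher, in electronic energy in the gas phase.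

Where does the step lead? The path ends with a -17.5 kcal/mol reaction energy between the minima at the two ends of the path, in electronic energy at ωB97M-V/def2-TZVP//B3LYP-D3(BJ)/def2-SVP in the gas phase. The same path shows a -10.3 kcal/mol reaction energy between the minima at the two ends of the path, in electronic energy at B3LYP-D3(BJ)/def2-SVP in the gas phase. The step has a -26.1 kcal/mol reaction energy between the separate, relaxed molecules of the two sides, in electronic energy at ωB97M-V/def2-TZVP//B3LYP-D3(BJ)/def2-SVP in the gas phase. The blind forecast of -26.0 kcal/mol for the reaction energy in electronic energy between the separate, relaxed molecules of the two sides at ωB97M-V/def2-TZVP//B3LYP-D3(BJ)/def2-SVP in the gas phase was 0.1 kcal/mol too high, which counts as a hit.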